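`Fc1ccc([C:6]#[N+:9][CH2-:2])cc1.C[C:4]#[C:1]c1ccoc1`

How does swapping the hydrogen on C6 for a 4-fluorophenyl group change the barrier of this ring closure?

Let's start with what the drawing tells us: `Fc1ccc([C:6]#[N+:9][CH2-:2])cc1.C[C:4]#[C:1]c1ccoc1>>C[C:4]1=[C:1](c2ccoc2)[C:6](c2ccc(F)cc2)=[N:9][CH2:2]1`. The molecule `[CH2-:2][N+:9]#[C:6]c1ccc(F)cc1` carries the 4-fluorophenyl group on C6, and its counterpart `[CH:6]#[N+:9][CH2-:2]` has a plain hydrogen on that same atom. In both, C6 is joined to N9, and N9 is joined to the methylene end, C2. The other partner, `C[C:4]#[C:1]c1ccoc1`, stays the same throughout: C1 carries the furan ring and C4 carries a methyl group. Two bonds form, C6-C1 and C2-C4. C6 gains one of them, so the change sits directly on a reacting atom. The product `CC1=C(c2ccoc2)C(c2ccc(F)cc2)=NC1` holds a ring of five atoms.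

What might one guess from these structures alone? The forecaster reasoned that the aryl ring would conjugate with the ylide and spread its electron density into the arene. It reasoned, mistakenly, that this would lower the filled orbital that must donate into the alkyne, though aryl conjugation in fact raises that orbital. It expected the ring to be carried along as C6 bends toward C1. The furan ring on C1 should then approach it across the forming bond, and the ylide would pay a larger distortion price. The forecaster concluded that the hydrogen member would have the lower barrier. The forecaster guessed a size for the gap too.

What follows is electronic energy at ωB97M-V/def2-TZVP on geometries from B3LYP-D3(BJ)/def2-SVP in the gas phase wherever nothing else is named, with each barrier counted from the separated molecules. The blind forecast that the hydrogen member would have the lower barrier does not hold: the barrier in electronic energy above the separated molecules at ωB97M-V/def2-TZVP//B3LYP-D3(BJ)/def2-SVP in the gas phase for the hydrogen member, 12.3 kcal/mol, is higher than that for the 4-fluorophenyl member, 10.1 kcal/mol. As for the size of the gap, the blind forecast of 3.0 kcal/mol for the gap by which the hydrogen member would lie below the other, both barriers taken in electronic energy above the separated molecules at ωB97M-V/def2-TZVP//B3LYP-D3(BJ)/def2-SVP in the gas phase, came out 5.2 kcal/mol too large. Read from one member to the other, the barrier in electronic energy above the separated molecules at ωB97M-V/def2-TZVP//B3LYP-D3(BJ)/def2-SVP in the gas phase of the 4-fluorophenyl member lies 2.2 kcal/mol below that of the hydrogen member.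

Now let's look at the two transition states. Begin at C6, the atom that carries the change, and its new bond to C1, then take C2-C4 at the other end of the molecule. C6-C1 at the transition state of the 4-fluorophenyl member, 2.50 Å, is longer than C2-C4, 2.42 Å. Turning to the hydrogen member, C2-C4 at the transition state of the hydrogen member, 2.43 Å, is shorter than C6-C1, 2.48 Å. The bond orders are of Wiberg's kind, in the IAO basis, at B3LYP-D3(BJ)/def2-SVP. Setting the two members side by side, the two members are about the same in the C6-C1 distance, the C2-C4 distance and the mean share of their change in bond order that the two forming bonds have made, all at the transition state.

Next, look inside each member. At the transition state of the 4-fluorophenyl member, C2-C4 and C6-C1 are about equally far along, and C2-C4 and C6-C1 are about equally far along at the transition state of the hydrogen member. How evenly do the two bonds change? The calculation gives a synchronicity of 0.87 at the transition state of the 4-fluorophenyl member and a synchronicity of 0.92 at the transition state of the hydrogen member. As for the position along the path, the transition state is early in both members.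

Where does the step end? The reaction energy in electronic energy between the separate, relaxed molecules of the two sides at ωB97M-V/def2-TZVP//B3LYP-D3(BJ)/def2-SVP in the gas phase for the hydrogen member, -93.5 kcal/mol, and that for the 4-fluorophenyl member, -94.0 kcal/mol, are about the same.

One comparison remains, on the method that supplied the geometries. The barrier in electronic energy above the separated molecules at B3LYP-D3(BJ)/def2-SVP in the gas phase for the 4-fluorophenyl member, 7.2 kcal/mol, is lower than that for the hydrogen member, 10.2 kcal/mol.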